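`C[C:8]#[N+:2][CH2-:1].CC[C:3]#[C:4]C`

What does replacing the ethyl group on C3 by a methoxy group do to the barrier of this ring closure, and what differs between the two transition states?

The two reactions are `C[C:8]#[N+:2][CH2-:1].CC[C:3]#[C:4]C>>CC[C:3]1=[C:4](C)[CH2:1][N:2]=[C:8]1C` for the ethyl member and `C[C:8]#[N+:2][CH2-:1].CO[C:3]#[C:4]C>>CO[C:3]1=[C:4](C)[CH2:1][N:2]=[C:8]1C` for the methoxy member. Both start from the same partner, `[CH2-:1][N+:2]#[C:8]C`, whose chain runs from the methylene carbon C1 through N2 to C8, and C8 carries a methyl group. The second partner is an alkyne with C3 and C4 as its two triply bonded carbons. C4 carries a methyl group in both members, and C3 carries the ethyl or the methoxy group. Two bonds form, C8-C3 and C1-C4, and C3-C4 and N2-C8 are each drawn triple on the left and double on the right. Each product holds a five-membered ring with one nitrogen atom in it.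

The one change sits directly on C3, an atom that gains a bond in this reaction, and C4 is its neighbour. How high is the barrier in each member? How long is C8-C3 at each transition state, and how far has it come? What happens at C1-C4, the bond at the neighbouring carbon, whose own groups are the same in both members?

The level is ωB97M-V/def2-TZVP//B3LYP-D3(BJ)/def2-SVP in the gas phase, the energies are given in electronic energy and a barrier is counted from the separated molecules, unless something else is named. Turning to the barrier, going from the ethyl member to the methoxy member lowers the barrier in electronic energy above the separated molecules at ωB97M-V/def2-TZVP//B3LYP-D3(BJ)/def2-SVP in the gas phase by 2.1 kcal/mol, from 11.5 kcal/mol to 9.4 kcal/mol.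

Next come the transition states, one bond at a time. Bond orders are Wiberg bond orders in the IAO basis, at B3LYP-D3(BJ)/def2-SVP. The bond at the carbon with the changed group is C8-C3. In the optimised structures, C8-C3 at the transition state of the ethyl member, 2.44 Å, is longer than that bond at the transition state of the methoxy member, 2.30 Å. As for its bond order, the share of its change in bond order that C8-C3 has made at the transition state of the ethyl member, 19%, and that at the transition state of the methoxy member, 20%, are about the same.

C1-C4 is the next bond to look at, the one that closes the ring. Here C1-C4 at the transition state of the ethyl member, 2.51 Å, is shorter than that bond at the transition state of the methoxy member, 2.81 Å, and the share of its change in bond order that C1-C4 has made at the transition state of the ethyl member, 20%, is larger than that at the transition state of the methoxy member, 14%.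

Each member also has its own balance between the two bonds. In the ethyl member, C1-C4 at the transition state of the ethyl member, 2.51 Å, is longer than C8-C3, 2.44 Å, and at the transition state of the ethyl member, C1-C4 and C8-C3 are about equally far along. In the methoxy member, C8-C3 at the transition state of the methoxy member, 2.30 Å, is shorter than C1-C4, 2.81 Å. Over the pair, the transition state is early in both members.

Where does each reaction end? The reaction energy in electronic energy between the separate, relaxed molecules of the two sides at ωB97M-V/def2-TZVP//B3LYP-D3(BJ)/def2-SVP in the gas phase for the ethyl member, -94.7 kcal/mol, is higher than that for the methoxy member, -103.3 kcal/mol. For comparison, the barrier in electronic energy above the separated molecules at B3LYP-D3(BJ)/def2-SVP in the gas phase for the ethyl member, 8.9 kcal/mol, is higher than that for the methoxy member, 6.7 kcal/mol.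

How does the C1-C4 distance at the transition state go with the barrier in this pair?

In this pair the lower barrier in electronic energy above the separated molecules at ωB97M-V/def2-TZVP//B3LYP-D3(BJ)/def2-SVP in the gas phase goes with the longer C1-C4 distance at the transition state.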